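A: First thought on seeing `CS[C:4](=[S:7])[O:8][CH2:9][C@@H:5](C)C(C)C>>CS[C:4]([SH:7])=[O:8].CC(C)[C:5](C)=[CH2:9]`: a ring of six atoms would close at the saddle point. The forecaster pictured S7 reaching back to take H5 from C5.

B: Read me the drawing before we go on. What is bonded to what?

A: C4 carries the methylthio group, a double bond to S7 and a single bond to O8. O8 is joined to the methylene carbon C9, which is joined to C5. C5 bears a methyl group, an isopropyl group and H5. On the right, the former H5 is bonded to S7, C4 has a double bond to O8, and C5 and C9 share the double bond of the alkene.

B: So which bonds change?

A: H5-S7 forms, and H5-C5 and C9-O8 break. C5-C9 rises to a double bond, O8-C4 rises to a double bond, and C4-S7 drops to a single bond. The step drawn here, read from left to right, is a Chugaev elimination.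

B: How did the forecaster get from that drawing to a barrier?

A: The forecaster reasoned from the groups on C5. It argued that H5 would be tertiary and that its bond to C5 should be the weakest available. It reasoned that the alkene should gain from alkyl substitution at C5. It expected both features to ease the barrier against an unbranched primary substrate.

B: And what did that mean for the lengths at the saddle point?

A: The forecaster judged sulfur to be a large and soft acceptor with weak basicity. It reasoned that the hydrogen transfer should be asynchronous for that reason. It expected H5-C5 to be well stretched at the saddle point. It expected H5-S7 to stay long next to its final length.

B: And the transition state as a whole?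

A: The forecaster concluded that it should be central, neither clearly early nor late.

B: Then to the calculation, and start with the hydrogen. Where does H5-C5 stand?

A: The calculation starts from H5-C5 at 1.10 Å at the reactant end of the path and arrives at H5-C5 at 1.23 Å at the transition state. The forecast of 1.36 Å for H5-C5 was 0.13 Å too long.

B: And on the sulfur side?

A: The computed path has H5-S7 at 1.36 Å at the product end of the path and H5-S7 at 1.83 Å at the transition state. The forecast of 1.66 Å for H5-S7 was 0.17 Å too short.

B: What of C9-O8?

A: The optimised structures have C9-O8 at 1.44 Å at the reactant end of the path and C9-O8 at 2.06 Å at the transition state. For the next question, by bond order is meant the Wiberg bond order in the IAO basis, by charge the IAO charge, at B3LYP-D3(BJ)/def2-SVP.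

B: Then how far has each bond come?

A: H5-C5 has covered 38% of the way to its product bond order at the transition state, and H5-S7 has covered 32% of the way to its product bond order. On the oxygen side, C9-O8 has covered 63% of the way to its product bond order. The three forming and breaking bonds have made 44% of their change in bond order on average. The blind forecast that the transition state would be central holds: this is a central transition state.

B: Which of the three stands out?

A: C9-O8 is further along than H5-C5 at the transition state, and at the transition state, C9-O8 is further along than H5-S7. The bond order of H5-C5 at the transition state, 0.58, is larger than that of C9-O8, 0.33.

B: Does the path break into parts?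

A: The path runs in one stage, and along the path H5-C5 and H5-S7 change together.

B: What do the remaining bonds of the ring carry?

A: The calculation assigns C5-C9 with a bond order of 1.31 at the transition state, O8-C4 with a bond order of 1.51 and C4-S7 with a bond order of 1.30. The ring also shows an angle H5-C5-C9-O8 of -10° at the transition state.

B: And the charges on the two atoms that C4 holds?

A: The calculation places O8 with a charge of -0.30 e at the reactant end of the path and O8 with a charge of -0.42 e at the transition state. Next to these stand S7 with a charge of -0.19 e at the reactant end of the path and S7 with a charge of -0.20 e at the transition state.

B: How do the two ends of the path compare in energy?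

A: What follows is electronic energy at ωB97M-V/def2-TZVP on geometries from B3LYP-D3(BJ)/def2-SVP in the gas phase wherever nothing else is named, with each barrier counted from the minimum at the reactant end of the path. The step carries a reaction energy in electronic energy between the minima at the two ends of the path at ωB97M-V/def2-TZVP//B3LYP-D3(BJ)/def2-SVP in the gas phase that comes to 5.1 kcal/mol.

B: And the barrier that the forecaster reasoned toward?

A: In the calculation, with the saddle point and the minima on both sides kept as optimised at B3LYP-D3(BJ)/def2-SVP, the barrier in electronic energy above the minimum at the reactant end of the path in the gas phase comes to 37.8 kcal/mol at B3LYP-D3(BJ)/def2-SVP, 35.9 kcal/mol at B3LYP-D3(BJ)/def2-TZVP, 44.0 kcal/mol at M06-2X/6-311+G(d,p), 43.9 kcal/mol at ωB97X-D/def2-SVP and 43.4 kcal/mol at ωB97M-V/def2-TZVP. The blind forecast of 33.0 kcal/mol for the barrier in electronic energy above the minimum at the reactant end of the path at ωB97M-V/def2-TZVP//B3LYP-D3(BJ)/def2-SVP in the gas phase was 10.4 kcal/mol too low.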